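The forecaster could see the two structures, the bonds that change, the level and the medium. It could see no number of the calculation. These notes start from the same drawing, so here is the step: `C[C:7](=[O:5])[CH:10]=[C:4]=[O:9].C[C:6](c1cccc(C(F)(F)F)c1)=[O:1]>>C[C:7]1=[CH:10][C:4](=[O:9])[O:1][C@:6](C)(c2cccc(C(F)(F)F)c2)[O:5]1`.

The step drawn here, read from left to right, is a [4+2] cycloaddition of an alpha-oxoketene with a carbonyl compound to a 1,3-dioxin-4-one.

Partner A is `C[C:7](=[O:5])[CH:10]=[C:4]=[O:9]`, which bears C4, O5, C7, O9 and C10, and partner B is `C[C:6](=[O:1])c1cccc(C(F)(F)F)c1`, which bears O1 and C6.

Reading the drawing: in partner A, C7 carries a methyl group and the acetyl oxygen O5, and it is bonded to C10, which bears one hydrogen. C10 is double-bonded to C4, and C4 is double-bonded to O9, so C4 is the ketene carbon. In partner B, C6 carries a methyl group and an aryl ring with a trifluoromethyl group, and O1 is double-bonded to C6.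

O5-C6 forms and C4-O1 forms. The drawn product holds a six-membered ring with two oxygens in it. C7-C10 rises to a double bond, O5-C7 drops to a single bond, C10-C4 drops to a single bond and C6-O1 drops to a single bond. O9 stays on C4 as a carbonyl oxygen outside the ring, and C6 ends up carrying a methyl group, an aryl ring and two ring oxygens.

From these structures the forecaster reasoned that C4 should be strongly electrophilic and that O1 should be the natural nucleophile. It expected C4-O1 to form ahead of O5-C6. The forecaster reasoned that O5 should be a weak nucleophile, and it judged that a ketone carbon with a methyl group and an aryl group should be a hard target. The forecaster concluded that O5-C6 should stay long at the transition state. The forecaster expected the ketone partner to give a higher barrier than an aldehyde partner would, because the new bond at C6 would build a quaternary centre and would cost the conjugation between carbonyl and aryl ring. The forecaster guessed a figure for that barrier and a figure for each of the two new bonds. The forecaster concluded that one bond advanced and one barely begun would make a central transition state, about midway along the path.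

Now the calculation, energies to begin with. For all of them, barriers are counted from the separated molecules; unless something else is named they are given in electronic energy, in the gas phase, at M06-2X/def2-TZVP//B3LYP-D3(BJ)/def2-SVP. For the whole step the calculation has a reaction energy of -29.9 kcal/mol in electronic energy between the separate, relaxed molecules of the two sides at M06-2X/def2-TZVP//B3LYP-D3(BJ)/def2-SVP in the gas phase.

How high is the climb on the way there? One figure is a 6.3 kcal/mol barrier in electronic energy above the separated molecules at ωB97X-D/def2-TZVP//B3LYP-D3(BJ)/def2-SVP in the gas phase. The figure to keep is a 5.7 kcal/mol barrier in electronic energy above the separated molecules at M06-2X/def2-TZVP//B3LYP-D3(BJ)/def2-SVP in the gas phase. The blind forecast of 18.0 kcal/mol for the barrier in electronic energy above the separated molecules at M06-2X/def2-TZVP//B3LYP-D3(BJ)/def2-SVP in the gas phase was 12.3 kcal/mol too high.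

What goes into that climb? Partner A carries an electronic distortion energy of partner A of 14.7 kcal/mol at B3LYP-D3(BJ)/def2-SVP in the gas phase. Partner B carries an electronic distortion energy of partner B of 4.5 kcal/mol at B3LYP-D3(BJ)/def2-SVP in the gas phase. Against these stands an electronic interaction energy of -21.3 kcal/mol between the two distorted partners at the transition state at B3LYP-D3(BJ)/def2-SVP in the gas phase.

Next, the frontier orbitals of the two molecules. Partner A has the HOMO of partner A at -7.1 eV at B3LYP-D3(BJ)/def2-SVP and the LUMO of partner A at -1.7 eV at B3LYP-D3(BJ)/def2-SVP. Partner B has the HOMO of partner B at -7.2 eV at B3LYP-D3(BJ)/def2-SVP and the LUMO of partner B at -2.1 eV at B3LYP-D3(BJ)/def2-SVP. Across the pair, the gap from the HOMO of partner B to the LUMO of partner A at B3LYP-D3(BJ)/def2-SVP, 5.6 eV, is larger than the gap from the HOMO of partner A to the LUMO of partner B at B3LYP-D3(BJ)/def2-SVP, 5.0 eV.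

Then the geometry, starting with the contact at C6. The optimised structures give an O5-C6 distance of 1.44 Å at the product end of the path and an O5-C6 distance of 2.23 Å at the transition state. The forecast of 2.25 Å for O5-C6 was 0.02 Å too long, which counts as a hit.

The contact at C4 comes next. Here the path runs between a C4-O1 distance of 1.39 Å at the product end of the path and a C4-O1 distance of 1.97 Å at the transition state. The forecast of 1.70 Å for C4-O1 was 0.27 Å too short.

What remains is the electronic side of the saddle point. Charges are IAO charges and bond orders are Wiberg bond orders in the IAO basis, at B3LYP-D3(BJ)/def2-SVP. Partner A has taken up 0.10 e of charge at the transition state, and partner B has given up 0.10 e of charge at the transition state.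

The two new bonds show O5-C6 with a bond order of 0.14 at the transition state and C4-O1 with a bond order of 0.28. The carbonyl of partner B has C6-O1 with a bond order of 1.61. Along partner A run O5-C7 with a bond order of 1.64, C7-C10 with a bond order of 1.20 and C10-C4 with a bond order of 1.46. Beside them stands C4-O9 with a bond order of 2.00.

How far have the new bonds come along the path? O5-C6 has made 16% of its change in bond order, and C4-O1 has made 29% of its change in bond order. On average the two forming bonds stand at 22% of their change in bond order, with a synchronicity of 0.70 at the transition state.

That leaves the place of the saddle point on the path: the blind forecast that the transition state would be central does not hold: this is an early transition state.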